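Question: which bonds change in the step `COC(OC)/[CH:1]=[CH:2]/[O:8][CH2:4]/[CH:3]=[CH:5]/C>>COC(OC)[C@H:1]([C@H:5](C)[CH:3]=[CH2:4])[CH:2]=[O:8]`, and how high is its barrier?

The ring in which the bonds change has six atoms at the saddle point, C1, C2, O8, C4, C3 and C5, and it is a boat there. In the reactant `COC(OC)/[CH:1]=[CH:2]/[O:8][CH2:4]/[CH:3]=[CH:5]/C` these atoms form one open chain: C1 is double-bonded to C2, C2 carries O8, O8 carries the methylene carbon C4, C4 is joined to C3, and C3 is double-bonded to C5. C1 and C5 are the two ends of that chain, with no bond between them in the reactant. C1 also carries the dimethyl acetal carbon, and C5 carries a methyl group. This skeleton is that of a Claisen rearrangement, and the step is one.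

The new bond is C1-C5. O8-C4 breaks, which opens the chain between the oxygen and the methylene carbon. C2-O8 rises to a double bond, and C2 with O8 becomes the aldehyde group. C4-C3 rises to a double bond, and C3 with C4 becomes a vinyl group ending in a methylene carbon. C1-C2 drops to a single bond, and C3-C5 drops to a single bond. One bond forms, one breaks and four change their order, all in the same step.

The product `COC(OC)[C@H:1]([C@H:5](C)[CH:3]=[CH2:4])[CH:2]=[O:8]` is an open chain again. C1 now carries the aldehyde carbon C2, the acetal carbon, C5 and one hydrogen, while C5 carries C1, C3, the methyl group and one hydrogen. Both are stereocentres as drawn, and both were alkene carbons in the reactant. The two methoxy groups of the acetal keep all their bonds. No atom is lost, so reactant and product are isomers.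

Each number in a solvent rests on single points at the gas-phase geometries, in electronic energy at B3LYP-D3(BJ)/def2-SVP, and is set against the gas phase; the barrier is counted from the minimum at the reactant end of the path; up to 0.5 kcal/mol counts as about the same. The calculation gives a barrier of 28.4 kcal/mol in the gas phase for this rearrangement. Acetonitrile lowers the barrier by 1.5 kcal/mol in the conductor-like model and lowers it by 1.0 kcal/mol in SMD. Toluene lowers the barrier by 0.8 kcal/mol in the conductor-like model and lowers it by 0.3 kcal/mol in SMD: the second counts as about the same as in the gas phase. Of the two solvents in the conductor-like model, acetonitrile gives the lower barrier, by 0.7 kcal/mol. The charges are IAO charges. The labelled atoms are C1, C2, O8, C4, C3 and C5 as drawn, and at them C1-C5 forms, O8-C4 breaks, C2-O8 and C4-C3 rise to double bonds, and C1-C2 and C3-C5 drop to single bonds. The labelled atoms bear 0.20 e more charge, whatever its sign, at the transition state than at the reactant end of the path. In every 100 steps computed alike whose labelled atoms bear over 0.10 e more charge, signs aside, at the transition state, acetonitrile in the conductor-like model lowers the barrier in 64, raises it in 15 and leaves it about the same in 21: this step belongs to the 64 with the lower barrier; in SMD acetonitrile lowers this step's barrier.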